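`FC(F)(F)[CH:5]=[CH2:1].O=[N+]([O-])c1cccc([C:8](=[O:7])[O:6][OH:10])c1>>FC(F)(F)[C@H:5]1[CH2:1][O:10]1.O=[N+]([O-])c1cccc([C:8]([OH:7])=[O:6])c1`

`FC(F)(F)[CH:5]=[CH2:1].C1CCC([C:8](=[O:7])[O:6][OH:10])C1>>FC(F)(F)[C@H:5]1[CH2:1][O:10]1.C1CCC([C:8]([OH:7])=[O:6])C1`

Each of the two reactions drawn here, read from left to right, is an epoxidation of an alkene by a peracid (the Prilezhaev reaction).

The single change between the two structures is the group on C8, the carbonyl carbon of the peracid: a 3-nitrophenyl group in the 3-nitrophenyl member, a cyclopentyl group in the cyclopentyl member. The 3-nitrophenyl group is a benzene ring joined to C8 through one ring carbon, with its nitro group meta to that carbon. The cyclopentyl group is a saturated ring of five carbons, also joined to C8 through one ring carbon. The alkene is the same in both members: an ethene bearing a trifluoromethyl group, with C1 as its methylene end and C5 as the carbon that carries the trifluoromethyl group. In each peracid, C8 bears the carbonyl oxygen O7 and the peroxide oxygen O6; O6 is bonded to the hydroxyl oxygen O10, and O10 carries H10. In both members three bonds form, C1-O10, C5-O10 and H10-O7, and two break, O10-H10 and O10-O6. C1-C5 drops to a single bond, O6-C8 rises to a double bond and C8-O7 drops to a single bond. No drawn bond to C8 forms or breaks: it stays joined to O6, O7 and the changed group, which stands one atom removed from O6 and O7. The products are the epoxide, a three-membered ring of C1, C5 and O10, and a carboxylic acid that keeps the member's group on C8, with O6 as its carbonyl oxygen and O7 as its hydroxyl oxygen, bearing H10.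

The geometries come from B3LYP-D3(BJ)/def2-SVP for both kinds of energy, the harmonic frequencies from the same level; the barriers are told at B3LYP-D3(BJ)/def2-SVP, in the gas phase, all of them; at 1.0 kcal/mol or less a gap counts as too close to call; for either member a barrier is the height above the separated molecules; 298.15 K and 1 atm, ideal gas, are the conditions of the free energies; the free energy, unlike the electronic energy, counts that two separate molecules give up free motion to reach one saddle point.

The 3-nitrophenyl member comes to a barrier of 16.5 kcal/mol in electronic energy, the cyclopentyl member to one of 18.6 kcal/mol; the 3-nitrophenyl member's is the lower by 2.1 kcal/mol.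

For the 3-nitrophenyl member the barrier in free energy is 27.3 kcal/mol, for the cyclopentyl member it is 29.2 kcal/mol; the 3-nitrophenyl member's is the lower by 1.9 kcal/mol.

The 3-nitrophenyl member's barrier moves by +10.8 kcal/mol from electronic energy to free energy, the cyclopentyl member's by +10.6 kcal/mol: the gap (the cyclopentyl member's barrier less the 3-nitrophenyl member's) goes from +2.1 kcal/mol to +1.9 kcal/mol and so moves by 0.2 kcal/mol.

Across 551 counted pairs of 404 reactions in this class, a barrier's move has a median size of 10.9 kcal/mol, a gap's move one of 0.3 kcal/mol, and eight of ten gaps move by no more than 0.8 kcal/mol; where the gap is called in electronic energy, in 390 pairs, the order holds in free energy in 361, turns in none and is too close to call in 29; the count holds this pair too.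

If a further pair of this class is in question, the gap in free energy is estimated as the gap in electronic energy, plus or minus 0.8 kcal/mol in eight cases of ten; against a gap's 0.3 kcal/mol, a barrier's own median move is 10.9 kcal/mol: twice as much or more; these numbers leave aside how near the harmonic treatment comes to the truth.

This pair's gap moves by 0.2 kcal/mol, within the 0.8 kcal/mol that eight of ten keep; the pair's order holds: the 3-nitrophenyl member has the lower barrier in electronic energy and in free energy.

How often such an estimate holds was counted on some computed cases of the class; for further cases it may hold less often.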